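Reading the groups off the drawing, `Cc1cccc([C:9]#[N+:4][S-:6])c1.CO[C:2]#[CH:7]>>CO[c:2]1[c:9](-c2cccc(C)c2)[n:4][s:6][cH:7]1`: C9 carries an aryl ring with a methyl group meta to the point of attachment, C2 carries the methoxy group through its oxygen, and C7 carries a single hydrogen. The first molecule is a nitrile sulfide, an open chain of three atoms. C9 is triple-bonded to N4, which has the formal plus charge, and N4 is bonded to S6, which has the formal minus charge. The second molecule is methoxyacetylene, a terminal alkyne, with its triple bond between C2 and C7. Both ends of the chain find a partner among the alkyne carbons. C9-C2 forms between the aryl-bearing carbon and the methoxy-bearing carbon, and S6-C7 forms between the sulfur and the terminal carbon. No bond breaks as drawn; C9-N4 and C2-C7, triple in the reactants, become bonds of the ring. What is new in the product is one five-membered ring of three carbons, one nitrogen and one sulfur, with the methoxy group and the aryl ring on neighbouring ring carbons.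

37 reactions that we have computed ourselves make up a card (a summary in numbers, counted over reactions of one class) of this reaction's class: each is, as drawn, a 1,3-dipolar cycloaddition of a nitrile sulfide to an alkyne; without exception they pair a nitrile sulfide with a terminal alkyne; where a reaction has more than one path, the card counts the one that bonds the substituted carbon of the alkyne to the carbon end of the dipole. The setting: electronic energy, ωB97M-V/def2-TZVP//B3LYP-D3(BJ)/def2-SVP, the gas phase; a barrier is measured from the separated molecules. From 10.7 kcal/mol to 12.5 kcal/mol run the middle eight tenths of the card's barriers; the median of all is 11.8 kcal/mol. The card's test on itself: each member is left out in turn and given the median of the others; the mean absolute error is 0.6 kcal/mol, and 100% of the estimates lie within two kcal/mol. Made without this reaction, the estimate is 11.8 kcal/mol. Computed for this reaction itself, the barrier is 12.7 kcal/mol. Of the card's barriers eight in ten fill a range, and this one lies over its upper end. Estimate and calculation lie 0.9 kcal/mol apart, the estimate too low; on the mean the card errs by 0.6 kcal/mol, so this miss is the larger. At the saddle point, in eight of ten of the card's reactions C9-C2 measures between 2.38 Å and 2.40 Å; the card's estimate is 2.38 Å, the calculated length 2.31 Å; in eight of ten of the card's reactions S6-C7 measures between 2.66 Å and 2.68 Å; the card's estimate is 2.67 Å, the calculated length 2.75 Å.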